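In `CN(C)C(=O)[C@@H]1C[C@H:4]2[N:6]=[N:2][C@:5]1(C)[N:3]=[N:8]2>>CN(C)C(=O)[C@@H]1C[CH:4]=[N:6][N:2]=[C:5]1C.[N:8]#[N:3]`, C5 carries a methyl group and C4 a hydrogen; the ring carbon bonded to C5 carries the dimethylamide group, and a methylene group is bonded to C4.

As drawn, from left to right, this step is a retro-Diels-Alder loss of dinitrogen from the bridged adduct of an azine and an alkene or allene.

The reactant `CN(C)C(=O)[C@@H]1C[C@H:4]2[N:6]=[N:2][C@:5]1(C)[N:3]=[N:8]2` is a bicycle with C4 and C5 as its bridgeheads. Three bridges join them: N6 and N2, linked by a double bond; N3 and N8, linked by a double bond; and the two-carbon link of the methylene group and the amide-bearing ring carbon. Any two of these bridges make a six-membered ring. Two bonds break, C5-N3 and N8-C4, and N3-N8 rises to a triple bond in the departing `N#N`. In the six-membered ring of `C[C:5]1=[N:2][N:6]=[CH:4]C[C@H]1C(=O)N(C)C`, C5-N2 and C4-N6 each rise to a double bond and N6-N2 drops to a single bond. C5 and C4 now each have three neighbours: C5 the methyl group, N2 and the amide-bearing ring carbon; C4 the hydrogen, N6 and the methylene group.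

The class here is one where one molecule passes through the saddle point; the barriers stand above the reactant at its lowest located minimum, and B3LYP-D3(BJ)/def2-SVP, gas phase, supplied energies, geometries and harmonic frequencies. A barrier with zero-point energy is the electronic barrier plus the change in the energy that vibrations retain at absolute zero. A correction of -1.9 kcal/mol leads from this step's barrier of 9.5 kcal/mol in electronic energy to 7.6 kcal/mol with zero-point energy. Four in five corrections among 562 counted steps of this class fall between -2.0 kcal/mol and -1.7 kcal/mol; the median is -1.9 kcal/mol; the step told here lies inside that range. Take 1.9 kcal/mol off a further step's electronic barrier to estimate its barrier with zero-point energy; of the class's counted steps at least four in five lay within the margin, 0.2 kcal/mol. On this step the rule predicts 7.6 kcal/mol, the calculation finds 7.6 kcal/mol, 0.0 kcal/mol away, inside the margin.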